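Which bonds are made and broken between the labelled atoms in the step `C[Si](C)(C)O[C:5]([O:7][CH2:1][C:9]#[CH:3])=[CH2:4]>>C[Si](C)(C)O[C:5](=[O:7])[CH2:4][CH:3]=[C:9]=[CH2:1]`, and what barrier belongs to it?

The bond to be made is C4-C3, between the methylene end of the carbon-carbon double bond and the terminal alkyne carbon; the bond to be broken is O7-C1, which joins the propargyl group to oxygen O7. The step drawn here, read from left to right, is a propargyl Claisen-type [3,3]-sigmatropic rearrangement to an allene. The reactant is a silyl ketene acetal. C5 has three neighbours: the methylene carbon C4, bound through a double bond, the oxygen O7, and a second oxygen that bears the trimethylsilyl group. O7 links C5 to the propargyl group, whose methylene carbon C1 is bonded to the alkyne carbon C9, and C9 is triply bonded to C3, which carries one hydrogen. C4 and C1 each carry two hydrogens, and the only substituent outside the reacting atoms is the trimethylsilyloxy group on C5. Four further bonds change order: C5-O7 rises to a double bond, C1-C9 rises to a double bond, C4-C5 drops to a single bond, and C9-C3 drops from a triple to a double bond. At the saddle point the reacting atoms C4, C5, O7, C1, C9 and C3 form a ring of six atoms. The product is a trimethylsilyl ester: new in it are the carbonyl group at C5 and O7, and an allene running through C3, C9 and C1, with C1 as its terminal methylene and C3 bound to the methylene carbon C4.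

The geometries come from B3LYP-D3(BJ)/def2-SVP; the barriers, electronic energies in the gas phase, count from the reactant at its lowest located minimum. This step's barrier is 21.6 kcal/mol at B3LYP-D3(BJ)/def2-SVP and 21.1 kcal/mol at B3LYP-D3(BJ)/def2-TZVP: it moves by -0.5 kcal/mol. That move has a median of -1.1 kcal/mol in its class (112 steps computed alike) and runs from -1.8 kcal/mol to +0.3 kcal/mol in eight of ten: this step lies inside that span. A next step of this class computed alike: its barrier at B3LYP-D3(BJ)/def2-SVP plus the class's median, give or take 1.4 kcal/mol, is what to expect at B3LYP-D3(BJ)/def2-TZVP: it held in eight of ten or more of these steps. On this step itself 21.6 kcal/mol with the median added gives 20.5 kcal/mol, 0.6 kcal/mol from the 21.1 kcal/mol at B3LYP-D3(BJ)/def2-TZVP: within that allowance; without the median added the miss is 0.5 kcal/mol; this step is one of the 112 steps counted.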